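`FC(F)[CH2:6][OH:4].C[CH:1]=[O:5]>>FC(F)[CH:6]=[O:4].C[CH2:1][OH:5]`

`Brc1ccc([CH2:6][OH:4])cc1.C[CH:1]=[O:5]>>Brc1ccc([CH:6]=[O:4])cc1.C[CH2:1][OH:5]`

Each of the two reactions drawn here, read from left to right, is an uncatalysed transfer of two hydrogens from an alcohol to a carbonyl group.

The two reactions differ in one group: C6 carries a difluoromethyl group in the difluoromethyl member and a 4-bromophenyl group in the 4-bromophenyl member. In each alcohol, C6 also carries the hydroxyl oxygen O4 with its hydrogen H4, the hydrogen H6, and a second hydrogen that stays in place. The alcohol of the difluoromethyl member is a two-carbon chain, and that of the 4-bromophenyl member is a benzylic alcohol. The partner in both is acetaldehyde, with carbonyl carbon C1, carbonyl oxygen O5 and a methyl group on C1. Two bonds form, H6-C1 and H4-O5, and two break, H6-C6 and O4-H4. C6-O4 rises to a double bond, and C1-O5 drops to a single bond. The varied group sits directly on C6, a reacting atom, and no bond within the group forms or breaks. The carbon of the difluoromethyl group bears two fluorines and one hydrogen. The 4-bromophenyl group is a benzene ring joined to C6 through one ring carbon, with bromine para to that carbon. Acetaldehyde becomes ethanol in both members. The alcohol becomes an aldehyde with C6 as its carbonyl carbon: difluoroacetaldehyde in the difluoromethyl member and para-bromobenzaldehyde in the 4-bromophenyl member.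

Each structure is optimised at B3LYP-D3(BJ)/def2-SVP, and the harmonic frequencies are computed on it at the same level; the numbers compared are barriers at B3LYP-D3(BJ)/def2-SVP in the gas phase; which barrier is the lower is said only for gaps over 1.0 kcal/mol; the zero of both barriers is the separated molecules; for the free energies every molecule counts as an ideal gas at 1 atm and 298.15 K; two freely moving molecules have become one body at the saddle point, which trades translation and rotation for vibration, and the free energy counts this trade where the electronic energy does not. In electronic energy the barrier is 23.6 kcal/mol for the difluoromethyl member and 17.4 kcal/mol for the 4-bromophenyl member: the two lie 6.2 kcal/mol apart, and the 4-bromophenyl member has the lower barrier. In free energy the calculation gives 32.9 kcal/mol for the difluoromethyl member and 27.0 kcal/mol for the 4-bromophenyl member; between the two lies a gap of 5.9 kcal/mol, the 4-bromophenyl member being the lower. The difluoromethyl member's barrier moves by +9.3 kcal/mol from electronic energy to free energy, the 4-bromophenyl member's by +9.6 kcal/mol; taken as the 4-bromophenyl member's barrier less the difluoromethyl member's, the gap is -6.2 kcal/mol in electronic energy and -5.9 kcal/mol in free energy, a move of 0.3 kcal/mol. Across 251 counted pairs of 227 reactions in this class, a single barrier moves by a median of 9.8 kcal/mol, the gap of a pair by a median of 0.5 kcal/mol, signs left aside; eight of ten gaps stay within 0.9 kcal/mol; the order that is called in electronic energy, in 135 pairs, stands in free energy in 109, is turned round in none and is too close to call in 26; the count takes in this pair too. Turning to a further pair of the class, the estimate of the gap in free energy is the gap in electronic energy, to within 0.9 kcal/mol in eight cases of ten; the barriers themselves move at least twice as far: 9.8 kcal/mol in the median against 0.5 kcal/mol; the 0.9 kcal/mol comes from the spread of the gaps' moves and says nothing of the error of the harmonic treatment. Here the gap moves by 0.3 kcal/mol, which is within the allowance of 0.9 kcal/mol; the 4-bromophenyl member has the lower barrier in electronic energy and in free energy alike: the order holds.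

How often such an estimate holds was counted on some computed cases of the class; for further cases it may hold less often.

The electronic barriers are better taken from ωB97M-V/def2-TZVP, which on the same geometries gives 32.9 kcal/mol for the difluoromethyl member and 26.7 kcal/mol for the 4-bromophenyl member.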